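A forecaster working from this step could see the two structures, the bonds that change, the level and the medium, but it saw no number of the calculation. The step as drawn is `C[N+:9](C)([O-:2])[CH2:1]/[CH:4]=[CH:8]/c1ccccn1>>C[N:9](C)[O:2][C@H:8](c1ccccn1)[CH:4]=[CH2:1]`. As drawn, from left to right, this step is a [2,3]-Meisenheimer rearrangement of an allylic amine oxide. In the reactant N9 carries two methyl groups, O2 and the methylene carbon C1, and it bears a formal positive charge, while O2 bears the formal negative charge. C1 is joined to C4, C4 is double-bonded to C8, and C8 holds a pyridine ring through the ring carbon next to the ring nitrogen. In the product O2 stands on C8, which is now a stereocentre, N9 is neutral and keeps its two methyl groups, and the double bond lies between C4 and C1. C8-O2 forms and C1-N9 breaks. C4-C1 rises to a double bond and C8-C4 drops to a single bond.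

The forecaster judged the anionic oxygen a ready nucleophile. It reasoned that the carbon-nitrogen bond to a quaternary nitrogen should be a good bond to cleave. The forecaster concluded that the rearrangement should be facile, with a single cyclic transition state and no intermediate. It expected the barrier to resemble those of amine oxides that rearrange at or a little above room temperature, and it expected the pyridine ring to trim that figure somewhat. The change from a charge-separated amine oxide to a neutral product was expected to be strongly downhill, and the forecaster inferred that the transition state should be early. Such a transition state should show C1-N9 only moderately stretched and the forming C8-O2 bond still long. The forecaster expected C8-O2 to be a bit longer than C1-N9 there.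

The geometry of the saddle point is the place to begin. The calculation starts from C1-N9 measuring 1.55 Å at the reactant end of the path, and the optimised saddle point has C1-N9 measuring 2.26 Å at the transition state. The forecast of 2.05 Å for C1-N9 turned out 0.21 Å too short. Turning to the forming bond, the computed structure has C8-O2 measuring 2.23 Å, to be set beside C8-O2 measuring 1.43 Å at the product end of the path. The blind forecast of 2.15 Å for C8-O2 at the transition state turned out 0.08 Å too short, which counts as a hit.

Energies enter here, and here the level is ωB97M-V/def2-TZVP//B3LYP-D3(BJ)/def2-SVP in the gas phase, energies are told in free energy (low modes after Grimme, 1 M) and a barrier is measured from the minimum at the reactant end of the path, save where something else is named. From reactant to product the path shows a reaction energy of -11.8 kcal/mol in free energy (low modes after Grimme, 1 M) between the minima at the two ends of the path at ωB97M-V/def2-TZVP//B3LYP-D3(BJ)/def2-SVP in the gas phase. For the climb to the saddle point, with the saddle point and the minima on both sides kept as optimised at B3LYP-D3(BJ)/def2-SVP, the barrier in free energy (low modes after Grimme, 1 M) above the minimum at the reactant end of the path in the gas phase comes to 7.8 kcal/mol at B3LYP-D3(BJ)/def2-SVP, 10.7 kcal/mol at B3LYP/6-31G(d), 18.1 kcal/mol at ωB97X-D/6-311+G(d,p), 14.9 kcal/mol at ωB97X-D/def2-SVP and 19.6 kcal/mol at ωB97M-V/def2-TZVP. The blind forecast of 22.0 kcal/mol for the barrier in free energy (low modes after Grimme, 1 M) above the minimum at the reactant end of the path at ωB97M-V/def2-TZVP//B3LYP-D3(BJ)/def2-SVP in the gas phase turned out 2.4 kcal/mol too high.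

The bonds and charges of the saddle point come next. Charges are IAO charges and bond orders are Wiberg bond orders in the IAO basis, at B3LYP-D3(BJ)/def2-SVP. On the oxygen the computed charges are -0.71 e on O2 at the reactant end of the path and -0.45 e on O2 at the transition state. The nitrogen has 0.29 e on N9 at the reactant end of the path and 0.16 e on N9 at the transition state. The methylene carbon has -0.16 e on C1 at the reactant end of the path and -0.26 e on C1 at the transition state. Among the bonds that are drawn as forming and breaking, the saddle point carries a C8-O2 bond order of 0.27 and a C1-N9 bond order of 0.29. Along the allyl chain it has a C4-C1 bond order of 1.49 and a C8-C4 bond order of 1.44. C8-O2 stands at 27% of its change in bond order, and C1-N9 stands at 67% of its change in bond order. At the transition state, C1-N9 is further along than C8-O2, with a synchronicity of 0.58 at the transition state. The two forming and breaking bonds have made 47% of their change in bond order on average at the transition state. The blind forecast that the transition state would be early does not hold: the saddle point is central.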